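Question: for the addition of `CC[N+:3](=[CH2:9])[O-:5]` to `C[C:7]([N+](=O)[O-])=[CH2:2]`, which gives `CC[N:3]1[CH2:9][C@@:7](C)([N+](=O)[O-])[CH2:2][O:5]1`, follow the bonds that change along the computed path and state where the transition state lies and how high the barrier is.

The reacting atoms form a ring of five at the transition state: C9, N3 and O5 come from one molecule, C2 and C7 from the other, and the arrangement is endo. Read round this ring, the drawn structures tell what has to happen. C9 is a methylene carbon drawn with a double bond to N3, which carries a formal positive charge and an ethyl group. O5 is attached to N3 and carries the formal negative charge. In the alkene, C2 is the methylene end, and C7 bears both a methyl group and the nitro group. Two bonds form. C9-C7 forms between the two carbon ends, and O5-C2 forms between the oxygen and the methylene end of the alkene. C9-N3 drops to a single bond, and C7-C2 drops to a single bond as well. In the product the formal charges on N3 and O5 are gone, and C7 has become a stereocentre with four different neighbours.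

Three things are open. Where do the atoms of the two new bonds stand near the reactant end of the path? Where does the transition state lie, and how high is it? How far have the new bonds come near the product end?

Two conventions are needed for the answers: bond orders are Wiberg bond orders in the IAO basis and charges are IAO charges, and what follows is electronic energy at B3LYP-D3(BJ)/def2-SVP in the gas phase wherever nothing else is named, with each barrier counted from the complex of the two partners.

Near the reactant end, the things to look at are the gap from C9 to C7 and the gap from O5 to C2: at 3% of the stretch of the path in which the bonds change the electronic energy at B3LYP-D3(BJ)/def2-SVP in the gas phase is 2.4 kcal/mol above the complex of the two partners, with C9-C7 at 2.77 Å (bond order 0.05), O5-C2 at 2.37 Å (0.11).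

Next comes the top of the profile. According to the calculation, the transition state lies at 50% of the stretch of the path in which the bonds change, and judged by how far the bond changes have come, the transition state is central. The path itself has a barrier in electronic energy above the complex of the two partners at B3LYP-D3(BJ)/def2-SVP in the gas phase that comes to 10.6 kcal/mol. On the same geometries, the second method yields a barrier in electronic energy above the complex of the two partners at ωB97M-V/def2-TZVP//B3LYP-D3(BJ)/def2-SVP in the gas phase that comes to 13.1 kcal/mol.

How many stages does the profile have? In the computed profile, the path has a single stage.

Where does each new bond pass the midpoint of its change? For the carbon-carbon bond, C9-C7 reaches half of its change at 63% of the stretch of the path in which the bonds change; for the oxygen-carbon bond, O5-C2 reaches half of its change at 52% of that stretch.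

What remains is the product end, where the same two distances and their bond orders are the quantities to inspect: at 97% of the stretch of the path in which the bonds change the electronic energy at B3LYP-D3(BJ)/def2-SVP in the gas phase is 14.0 kcal/mol below the complex of the two partners, with C9-C7 at 1.69 Å (bond order 0.86), O5-C2 at 1.48 Å (0.92).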